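In `O=C[C:2]1=[C:3](C(F)(F)F)[C@@H:5]2CC[C@H:8]1[C:4]2=[O:7]>>O=C[C:2]1=[CH:8]CC[CH:5]=[C:3]1C(F)(F)F.[C-:4]#[O+:7]` the bonds that have to break are C5-C4 and C8-C4, and the bonds to be made are the second bonds of C5-C3 and C2-C8. The step drawn here, read from left to right, is a cheletropic loss of carbon monoxide from a cyclic ketone to a diene. The reactant is a bridged bicyclic ketone. Its six-membered carbocycle runs through C2, C3, C5, two methylene carbons and C8, with a double bond between C2 and C3. The carbonyl carbon C4 spans this ring as a one-atom bridge between the bridgeheads C5 and C8, and it closes a five-membered ring with C5, C3, C2 and C8. C4 is bonded to three atoms: C5, C8 and the carbonyl oxygen O7. C2 bears the formyl group and C3 the trifluoromethyl group. C5 and C8 each bear one hydrogen and one methylene carbon, and they are the two stereocentres of the drawing. In the step, C3-C2 drops to a single bond, and this single bond links the two double bonds of a conjugated cyclohexadiene. C5 and C8 are now alkene carbons, each bearing one hydrogen. C4 departs with O7 as carbon monoxide, in which C4-O7 is drawn as a triple bond, with a formal negative charge on C4 and a formal positive charge on O7. In this class one molecule passes through the saddle point; its barriers here are measured from the reactant at its lowest located minimum, at B3LYP-D3(BJ)/def2-SVP, on that level's own geometries and harmonic frequencies, the gas ideal at 1 atm, 298.15 K. A Gibbs free energy of activation adds to the electronic barrier the changes in zero-point energy, thermal enthalpy and, times minus the temperature, entropy. This step's barrier is 32.6 kcal/mol in electronic energy and 29.4 kcal/mol in free energy: a correction of -3.2 kcal/mol. One molecule keeps its translation and nearly all its rotation: the entropy term alone comes to -1.1 kcal/mol. 386 steps of the class are counted: their median correction is -3.0 kcal/mol, and four of five run from -3.6 kcal/mol to -2.4 kcal/mol; this step's correction lies inside that range. For a further step of the class: its electronic barrier less 3.0 kcal/mol, margin 0.6 kcal/mol: enough in at least four of five counted steps. Tried on this step: 32.6 kcal/mol with 3.0 kcal/mol taken off comes to 29.6 kcal/mol; the calculation gives 29.4 kcal/mol: 0.2 kcal/mol off, inside the margin.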